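`CO[B:4](OC)[CH2:2][CH:3]=[CH2:5].FC[CH:8]=[O:6]`

Boron atom B4 in `[CH2:5]=[CH:3][CH2:2][B:4](OC)OC` carries two methoxy groups and the methylene carbon C2. C2 is bonded to C3, and C3 is joined by a double bond to the terminal methylene carbon C5. In the partner `[O:6]=[CH:8]CF`, the aldehyde carbon C8 carries a hydrogen and the fluoromethyl group and is joined by a double bond to O6. Boron and the aldehyde oxygen therefore belong to different molecules, as do C5 and C8.

What connects these atoms in the step? The reaction as drawn is `CO[B:4](OC)[CH2:2][CH:3]=[CH2:5].FC[CH:8]=[O:6]>>CO[B:4](OC)[O:6][C@@H:8](CF)[CH2:5][CH:3]=[CH2:2]`.

Which bonds change? Two bonds form and one breaks. C5-C8 forms and joins the terminal alkene carbon to the aldehyde carbon. B4-O6 forms and gives boron its third oxygen. C2-B4 breaks, which leaves boron with no bond to carbon. Three further bonds change their order as drawn. C3-C2 rises to a double bond, while C5-C3 and O6-C8 each drop to a single bond. The three-carbon chain thus stays whole, but it is attached through C5, the end that began without a bond to boron.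

What does the product hold? In `[CH2:2]=[CH:3][CH2:5][C@H:8](CF)[O:6][B:4](OC)OC`, B4 carries three oxygens: those of the two methoxy groups and O6. O6 links B4 to C8. C8 now carries four different groups: a hydrogen, the fluoromethyl group, O6 and C5. C5 is a methylene carbon bonded to C3, and C2 is the new terminal methylene carbon of the double bond.

What shape do the reacting atoms take at the saddle point? In the calculation, B4, C2, C3, C5, C8 and O6 form a ring of six atoms there, and that ring is a boat. Each bond that changes is one edge of this ring.

How high is the barrier at this one saddle point?

No structure was relaxed in a solvent: each number there rests on single points at the gas-phase geometries and is set against the gas phase; energies are electronic, at B3LYP-D3(BJ)/def2-SVP, the barrier counted from the complex of the two partners; 0.5 kcal/mol or less counts as about the same.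

The calculation finds a barrier of 14.2 kcal/mol in the gas phase.

In acetonitrile the conductor-like model lowers the barrier by 0.5 kcal/mol and SMD lowers it by 0.6 kcal/mol: the first counts as about the same as in the gas phase.

In toluene the conductor-like model lowers the barrier by 0.2 kcal/mol and SMD lowers it by 0.2 kcal/mol: both count as about the same as in the gas phase.

Between the two solvents in the conductor-like model the barrier differs by 0.3 kcal/mol, which counts as about the same.

Charges are IAO charges.

The labelled atoms are B4, C2, C3, C5, O6 and C8 as drawn: C5-C8 and B4-O6 form, C2-B4 breaks, C3-C2 rises to a double bond, and C5-C3 and O6-C8 drop to single bonds.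

The labelled atoms bear 0.22 e less charge, whatever its sign, at the transition state than at the reactant end of the path.

In every 100 steps computed alike whose labelled atoms bear over 0.10 e less charge, signs aside, at the transition state, acetonitrile in the conductor-like model lowers the barrier in 31, raises it in 31 and leaves it about the same in 38: this step belongs to the 38 with about the same barrier; in SMD acetonitrile lowers this step's barrier.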